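Which bonds are made and which change in the reaction `Fc1ccccc1[C:2]#[N+:3][S-:5].c1cc([C:8]#[CH:7])co1>>Fc1ccccc1-[c:2]1[n:3][s:5][cH:7][c:8]1-c1ccoc1`?

The step drawn here, read from left to right, is a 1,3-dipolar cycloaddition of a nitrile sulfide to an alkyne.

Two bonds have to be made: C2-C8 forms and S5-C7 forms. Two further bonds keep their atoms linked: C2-N3 and C8-C7, each a triple bond as drawn in its reactant, become ring bonds of the product. The drawn structures show no bond that breaks.

The first reactant, `Fc1ccccc1[C:2]#[N+:3][S-:5]`, supplies the three-atom unit C2, N3, S5. C2 is triple-bonded to N3, N3 carries the formal positive charge, and S5, singly bonded to N3, carries the formal negative charge. C2 also bears a phenyl ring, and that ring has a fluorine on the carbon adjacent to the one bound to C2. The two ends of the unit are C2 and S5, so these are the atoms that take up the new bonds.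

The second reactant, `[CH:7]#[C:8]c1ccoc1`, is a terminal alkyne. C8 is triple-bonded to C7, C7 bears one hydrogen, and C8 bears a furan ring, attached through a ring carbon that has no bond to the ring oxygen. The fluorine and the furan oxygen take part in none of the bond changes.

The product, `Fc1ccccc1-[c:2]1[n:3][s:5][cH:7][c:8]1-c1ccoc1`, holds one new five-membered ring, built from C2, N3, S5, C7 and C8, with sulfur and nitrogen as neighbours. In it C2 bears the fluorophenyl ring, C8 bears the furan ring, C7 keeps its hydrogen, N3 carries no substituent, and the formal charges of the nitrile sulfide are gone.

Both barriers count from the separated molecules, at B3LYP-D3(BJ)/def2-SVP in the gas phase, with geometries and harmonic frequencies of that level; in this class two molecules meet at the saddle point.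

The energy that vibrations keep at absolute zero, the zero-point energy, differs between starting point and saddle point: that difference is added.

The barrier goes from 6.7 kcal/mol in electronic energy to 7.1 kcal/mol with zero-point energy: by +0.4 kcal/mol.

337 reactions counted for the class: a median correction of +0.5 kcal/mol, four in five between +0.3 kcal/mol and +0.8 kcal/mol.

What to try on a further reaction of the class: add 0.5 kcal/mol, allow a margin of 0.3 kcal/mol; at least four cases in five stayed inside that.

Here: 6.7 kcal/mol plus 0.5 kcal/mol makes 7.2 kcal/mol, against 7.1 kcal/mol computed: 0.1 kcal/mol apart, inside the margin.

How often such an estimate holds was counted on some computed cases of the class; for further cases it may hold less often.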